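The forecaster had this step in front of it as a drawing: `CC(C)[N:5]=[N+:9]=[N-:7].C[C:2](C(=O)C(F)(F)F)=[CH2:4]>>CC(C)[N:5]1[N:9]=[N:7][C@:2](C)(C(=O)C(F)(F)F)[CH2:4]1`. It was also told which bonds change. It had no number from the calculation, neither an energy nor a distance. What it lacked is exactly what a sceptic has to ask for here.

The step drawn here, read from left to right, is a 1,3-dipolar cycloaddition of an azide to an alkene. Partner A is `CC(C)[N:5]=[N+:9]=[N-:7]`, which bears N5, N7 and N9, and partner B is `[CH2:4]=[C:2](C)C(=O)C(F)(F)F`, which bears C2 and C4.

The drawing itself can be read with confidence. N5 carries the isopropyl group, N9 stands in the middle of the azide chain, and N7 is its open end. C2 carries a methyl group and the trifluoroacetyl group, while C4 is the bare methylene end of the double bond. N5-C4 and N7-C2 are the new bonds, and they close a five-membered ring of N5, N9, N7, C2 and C4.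

Beyond the drawing, three things have to be known: how high the barrier is, how long the new bonds are at the saddle point, and where that saddle point lies along the path.

From the structures, the forecaster reasoned that the trifluoroacetyl group would make C4 the electrophilic end of the alkene. The forecaster mistook N7 for the nucleophilic end, which in an azide is the substituted nitrogen, here N5. On that mistaken premise, it argued that the pairing drawn here would run against the partners' polarization. The forecaster reasoned that N7 would also have to reach a carbon bearing both a methyl group and the acyl group. The forecaster concluded that both features would push the barrier up. The forecaster expected N5-C4 at the open terminal carbon to be the shorter bond of the two at the transition state. It reasoned that N7-C2 would lag at the conjugated, substituted carbon. It thought the ring would be only partly closed at that point, and it concluded that the transition state would be central.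

Now to what the calculation holds. Is there any stop on the way from the two molecules to the ring? The path runs in one stage.

How do the two ends of the path compare, and how high is the pass between them? Unless something else is named, barriers are counted from the separated molecules and given in electronic energy, in the gas phase, at ωB97M-V/def2-TZVP//B3LYP-D3(BJ)/def2-SVP. Closing the ring comes with a -26.3 kcal/mol reaction energy between the separate, relaxed molecules of the two sides, in electronic energy at ωB97M-V/def2-TZVP//B3LYP-D3(BJ)/def2-SVP in the gas phase. One method alone leaves the height of the pass open to question, and the calculation carries five. With the saddle point and the minima on both sides kept as optimised at B3LYP-D3(BJ)/def2-SVP, the barrier in electronic energy above the separated molecules in the gas phase comes to 7.8 kcal/mol at B3LYP-D3(BJ)/def2-SVP, 12.9 kcal/mol at M06-2X/6-311+G(d,p), 11.4 kcal/mol at ωB97X-D/def2-SVP, 17.0 kcal/mol at ωB97X-D/def2-TZVP and 14.6 kcal/mol at ωB97M-V/def2-TZVP. The blind forecast of 25.0 kcal/mol for the barrier in electronic energy above the separated molecules at ωB97M-V/def2-TZVP//B3LYP-D3(BJ)/def2-SVP in the gas phase lies 10.4 kcal/mol over the calculated value.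

What does it cost to bend each molecule into its shape at the saddle point? The electronic distortion energy of partner B at B3LYP-D3(BJ)/def2-SVP in the gas phase, 7.8 kcal/mol, is smaller than that of partner A, 18.3 kcal/mol. Against that stands an electronic interaction energy of -18.4 kcal/mol between the two distorted partners at the transition state at B3LYP-D3(BJ)/def2-SVP in the gas phase.

Which pair of frontier orbitals lies closer? The gap from the HOMO of partner A to the LUMO of partner B at B3LYP-D3(BJ)/def2-SVP, 4.5 eV, is smaller than the gap from the HOMO of partner B to the LUMO of partner A at B3LYP-D3(BJ)/def2-SVP, 7.2 eV. Before charges and bonding can be weighed, the terms need fixing: by bond order is meant the Wiberg bond order in the IAO basis, by charge the IAO charge, at B3LYP-D3(BJ)/def2-SVP. And which way has charge moved by the saddle point? Partner A has given up 0.09 e of charge at the transition state, and partner B has taken up 0.09 e of charge at the transition state.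

The lengths need a scale before they can be judged. For that scale, the path ends with N5-C4 at 1.46 Å at the product end of the path and N7-C2 at 1.52 Å. Back at the saddle point, the optimised structure has N5-C4 at 1.99 Å at the transition state. The forecast of 2.15 Å for N5-C4 is 0.16 Å longer than the calculated value.

The other new bond is the one that reaches the carbon bearing the methyl group and the acyl group. The same structure has N7-C2 at 2.33 Å. The forecast of 2.35 Å for N7-C2 is 0.02 Å longer than the calculated value and counts as a hit.

A length says how near two atoms stand, and a second measure has to say how much bonding exists between them. The new bonds come to an N5-C4 bond order of 0.43 and an N7-C2 bond order of 0.26. The bonds of the azide chain and the old double bond stand at an N5-N9 bond order of 1.42, a C4-C2 bond order of 1.44 and an N9-N7 bond order of 2.14. The balance between the new bonds is given by a synchronicity of 0.77 at the transition state.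

How far along the path does that put the saddle point? N5-C4 stands at 43% of its change in bond order at the transition state, and N7-C2 stands at 27% of its change in bond order. On average the two forming bonds stand at 35% of their change in bond order. The blind forecast that the transition state would be central does not hold: the transition state is early.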